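We have on the board a small chain: a methoxy group on one nitrogen of a carbodiimide whose other nitrogen carries a hydrogen. The whole step is `N=[C:4]=[N:7][O:5][CH3:8]>>[NH+]#[C:4][N:7]([O-:5])[CH3:8]`. In the product the methyl group sits on nitrogen, the oxygen is drawn as an oxide, and the terminal nitrogen is drawn protonated and triply bonded to carbon. C8-N7 forms and C8-O5 breaks.

The IAO charges on the labelled atoms, at B3LYP-D3(BJ)/def2-SVP, in e, each at the reactant end of the path, at the transition state and at the product end: C4 0.32, 0.28, 0.17; N7 -0.17, -0.05, 0.22; C8 -0.16, -0.14, -0.30; O5 -0.27, -0.46, -0.50. O5 is the oxygen between the methyl carbon and the nitrogen of the chain, and the largest shift toward negative charge among the labelled atoms on the way to the transition state is O5's: 0.19 e. N7 is the nitrogen bonded to that oxygen and doubly bonded to the central carbon, and among the labelled atoms N7 has become more positive by 0.12 e on the way to the transition state, more than any other.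

Once more in the order reactant end of the path, transition state, product end, the bonds that change have these Wiberg orders (IAO basis, at B3LYP-D3(BJ)/def2-SVP): C8-N7 0.01, 0.47, 0.93; C8-O5 0.96, 0.38, 0.08; N7-C4 1.87, 1.77, 1.45. The methyl carbon C8 is the atom that both of these bonds share, and we see that among the bonds that form or break the one furthest along at the transition state is C8-O5, which breaks, at 65% of its change in bond order; the one least far along is C8-N7, which forms, at 50%. A synchronicity of 1 would mean that the bonds that form or break (C8-N7 and C8-O5) have all gone through the same share of their change in bond order at the transition state; it is 0.87, and the bonds that only change their order are not counted in it. Reactant end of the path, transition state, product end: in that order, the sum of the Wiberg orders of the changing bonds that end at one atom: N7 (C8-N7 and N7-C4): 1.88, 2.24, 2.38, the transition state's neither the lowest nor the highest of the three by as much as 0.10. For the methyl group's passage from O5 to N7 the calculation gives an 81.1 kcal/mol barrier in electronic energy above the minimum at the reactant end of the path at ωB97M-V/def2-TZVP//B3LYP-D3(BJ)/def2-SVP in the gas phase.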